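`c1ccc([C@H:9]([O:6][CH:4]=[CH2:7])[CH:5]=[CH2:3])cc1`

A: Take the six atoms in which the bonds change: C9, O6, C4, C7, C3 and C5. In `c1ccc([C@H:9]([O:6][CH:4]=[CH2:7])[CH:5]=[CH2:3])cc1` they form an open chain. O6 links C9 to the vinyl carbon C4, C4 is doubly bonded to C7, and C9 also carries the second vinyl group, C5 and C3, beside the phenyl ring.

B: And the two chain ends are the methylene carbons C7 and C3. What happens between them?

A: C7-C3 forms and O6-C9 breaks. C4-O6 rises to a double bond, and C9-C5 rises to a double bond. C7-C4 drops to a single bond, and C5-C3 drops to a single bond. The product is the aldehyde `c1ccc(/[CH:9]=[CH:5]\[CH2:3][CH2:7][CH:4]=[O:6])cc1`.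

B: Then the ring exists only at the saddle point. What shape does it take there?

A: A ring of six reacting atoms, in a boat shape. The saddle point and the minima on both sides were optimised at B3LYP-D3(BJ)/def2-SVP in the gas phase; every other level is a single point on those geometries.

B: Then my questions are these. How much does the barrier move when the level changes, and in which direction? State your convention before you give an energy.

A: Gladly: what follows is electronic energy at B3LYP-D3(BJ)/def2-SVP in the gas phase wherever nothing else is named, with each barrier counted from the reactant at its lowest located minimum. I keep the functional and change the basis set to begin with: set against B3LYP-D3(BJ)/def2-SVP, B3LYP-D3(BJ)/def2-TZVP//B3LYP-D3(BJ)/def2-SVP lowers the barrier, counted from the reactant at its lowest located minimum, by 1.6 kcal/mol, both in electronic energy in the gas phase.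

B: And with the other functional that carries the same correction term?

A: In the geometry's own basis set, set against B3LYP-D3(BJ)/def2-SVP, PBE0-D3(BJ)/def2-SVP//B3LYP-D3(BJ)/def2-SVP raises the barrier, counted from the reactant at its lowest located minimum, by 3.8 kcal/mol, both in electronic energy in the gas phase. With the other basis set, set against B3LYP-D3(BJ)/def2-SVP, PBE0-D3(BJ)/def2-TZVP//B3LYP-D3(BJ)/def2-SVP raises the barrier, counted from the reactant at its lowest located minimum, by 2.3 kcal/mol, both in electronic energy in the gas phase.

B: One level is left.

A: Yes, and the calculation says that, set against B3LYP-D3(BJ)/def2-SVP, M06-2X/def2-TZVP//B3LYP-D3(BJ)/def2-SVP raises the barrier, counted from the reactant at its lowest located minimum, by 8.5 kcal/mol, both in electronic energy in the gas phase.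

B: Those are differences. How high are the barriers themselves, in the same order?

A: The starting value from the calculation is a 29.3 kcal/mol barrier in electronic energy above the reactant at its lowest located minimum at B3LYP-D3(BJ)/def2-SVP in the gas phase. The change of basis set gives a 27.8 kcal/mol barrier in electronic energy above the reactant at its lowest located minimum at B3LYP-D3(BJ)/def2-TZVP//B3LYP-D3(BJ)/def2-SVP in the gas phase.

B: Next the second functional.

A: There the calculation gives a 33.1 kcal/mol barrier in electronic energy above the reactant at its lowest located minimum at PBE0-D3(BJ)/def2-SVP//B3LYP-D3(BJ)/def2-SVP in the gas phase. Its other basis set gives a 31.7 kcal/mol barrier in electronic energy above the reactant at its lowest located minimum at PBE0-D3(BJ)/def2-TZVP//B3LYP-D3(BJ)/def2-SVP in the gas phase.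

B: And the remaining level?

A: For that one the calculation gives a 37.8 kcal/mol barrier in electronic energy above the reactant at its lowest located minimum at M06-2X/def2-TZVP//B3LYP-D3(BJ)/def2-SVP in the gas phase.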